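Student: How close can one get to the barrier and the shape of the saddle point for this exchange by looking at the drawings alone?

A fair question, and this case gives an answer item by item. The forecaster could see the two reactants, `C=[C:3](C)[C:6]#N` and `O[NH2:4]`, the two products, `C=[CH:3]C` and `N#[C:6][NH:4]O`, and the list of bonds that change. It had no geometry, no energy and no bond order from any calculation. From the drawings anyone can read that C3-C6 breaks and N4-H4 breaks, while C3-H4 forms and C6-N4 forms. The four reacting atoms make a ring of four atoms at the transition state. C3 is a carbon of the double bond and carries a methyl group; N4 carries a hydroxyl group.

The forecaster reasoned that a four-membered exchange of this kind would find no relief through charge separation. It thought that the cyano carbon would have to be bonded to C3 and N4 at once. The forecaster argued that the bond from C3 to the cyano group should cost much to break, and it expected the new bonds to repay too little of that. From this the forecaster concluded that the barrier would be high. It also expected a late transition state, with H4 well over toward C3 and the bond from N4 to H4 stretched beyond its normal length.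

The energies are electronic energies at B3LYP-D3/TZVP in the gas phase, each side as the set optimised it, each molecule on its own: the energies and the saddle point come from the RGD1 data set, which assigned the saddle point to this reaction with a trained classifier and reports no path followed from it at a DFT level. Ours are the bond orders (Wiberg, IAO basis) and the IAO charges, at B3LYP-D3(BJ)/def2-SVP on the set's geometries.

Take the hydrogen at the saddle point to begin with. The optimised structure has a C3-H4 distance of 1.38 Å at the transition state. The forecast of 1.35 Å for C3-H4 came out 0.03 Å too short, which counts as a hit. On the other side of the same hydrogen, the geometry shows an N4-H4 distance of 1.41 Å. As for that length, the forecast of 1.30 Å for N4-H4 came out 0.11 Å too short, which counts as a hit.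

The two bonds of the cyano carbon complete the ring, with a C6-N4 distance of 1.51 Å and a C3-C6 distance of 1.66 Å. The bond orders tell how far each bond has changed: C3-H4 has made 43% of its change in bond order, and N4-H4 has made 59% of its change in bond order. For the cyano carbon, C6-N4 has made 70% of its change in bond order, and C3-C6 has made 35% of its change in bond order. Over the whole ring, the four forming and breaking bonds have made 51% of their change in bond order on average. On the position of the saddle point, the blind forecast that the transition state would be late does not hold: the transition state is central.

Now the energies. Between the two sides the calculation finds a reaction energy of 13.2 kcal/mol. The back reaction has a 74.5 kcal/mol reverse barrier above the separate products. In the forward direction the saddle point stands at a barrier above the separate reactants that comes to 87.7 kcal/mol. Concerning that height, the blind forecast of 58.0 kcal/mol for the barrier came out 29.7 kcal/mol too low.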